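`C[C:9](=O)[C@:2]1(C)[CH:3]=[CH:6][C:5](C(F)(F)F)=[CH:8]1`

Two groups share the ring carbon C2 in the reaction `C[C:9](=O)[C@:2]1(C)[CH:3]=[CH:6][C:5](C(F)(F)F)=[CH:8]1>>C[C:9](=O)[C@H:3]1[C:2](C)=[CH:8][C:5](C(F)(F)F)=[CH:6]1`: an acetyl group, attached through its carbonyl carbon C9, and a methyl group. The step drawn here, read from left to right, is a [1,5]-sigmatropic shift of an acyl group around a cyclopentadiene ring. The reactant `C[C:9](=O)[C@:2]1(C)[CH:3]=[CH:6][C:5](C(F)(F)F)=[CH:8]1` has a ring of five carbon atoms, in which C2 is the one saturated atom. It is a quaternary stereocentre with four different neighbours: C9, the methyl carbon, C3 and C8. The other four ring atoms carry two double bonds, C3-C6 and C5-C8. Each of C3, C6 and C8 bears one hydrogen, and C5 bears the trifluoromethyl group. C5 is separated from C2 by C8 on one side of the ring and by C3 and C6 on the other. C2 has two ring neighbours, C3 and C8, and the one that receives the acetyl group is C3, which bears only its hydrogen as a substituent. Of the acetyl atoms, C9 alone is a reacting atom; its oxygen and its methyl group carry no changed bond. In the step, C9-C2 breaks and C9-C3 forms. The ring keeps its five atoms, and its double bonds are redistributed. C3-C6 drops to a single bond, and C5-C8 drops to a single bond. C2-C8 rises to a double bond, and C6-C5 rises to a double bond. The product `C[C:9](=O)[C@@H:3]1[CH:6]=[C:5](C(F)(F)F)[CH:8]=[C:2]1C` has C3 as its saturated ring atom, a stereocentre bearing the acetyl group and one hydrogen, and C2 as a double-bond carbon bearing the methyl group alone. Both barriers are electronic energies in the gas phase, counted from the reactant at its lowest located minimum, on geometries from B3LYP-D3(BJ)/def2-SVP. The barrier of this step: 17.4 kcal/mol at B3LYP-D3(BJ)/def2-SVP; 21.0 kcal/mol at ωB97M-V/def2-TZVP; the move, +3.6 kcal/mol. Among the 60 steps of its class computed alike the median move is +2.2 kcal/mol; between 0.0 kcal/mol and +3.2 kcal/mol lie eight of ten: this step lies over the upper end of that span. For a next step of this class computed alike: add the class's median to the barrier at B3LYP-D3(BJ)/def2-SVP and allow for 2.2 kcal/mol: so near the sum came to the barrier at ωB97M-V/def2-TZVP in eight of ten or more of these steps. On this step itself 17.4 kcal/mol with the median added gives 19.6 kcal/mol, 1.4 kcal/mol from the 21.0 kcal/mol at ωB97M-V/def2-TZVP: within that allowance.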